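What barrier does each of the two orientations of the cycloaddition of `C/N=[N+](\C)[N-]C(=O)N(C)C` with `C#CC(F)(F)F` have, and how do their transition states compare?

In `CN(C)C(=O)[N-:4]/[N+:1](C)=[N:3]/C` the three nitrogen atoms form a chain that runs from N4 through N1 to N3. N4 carries the formal negative charge and the dimethylcarbamoyl group. N1 carries the formal positive charge and a methyl group, and N3, the other end of the chain, carries a methyl group too. In `FC(F)(F)[C:8]#[CH:9]` C8 bears the trifluoromethyl group and C9 bears a hydrogen atom.

The two ends of the chain, N4 and N3, add across the triple bond, and a five-membered ring closes. Two bonds form on either path, and the paths differ in which alkyne carbon meets which end of the chain. On path 2, N3-C8 and N4-C9 form, and the product is `CN(C)C(=O)[N:4]1[CH:9]=[C:8](C(F)(F)F)[N:3](C)[N:1]1C`. On path 1, N3-C9 and N4-C8 form, and the product is `CN(C)C(=O)[N:4]1[C:8](C(F)(F)F)=[CH:9][N:3](C)[N:1]1C`. On either path N3-N1 drops to a single bond, and the triple bond between C8 and C9 ends as a double bond. In the ring of path 2, C8 with its trifluoromethyl group stands next to the methylated N3. In the ring of path 1, the same carbon stands next to N4 with its carbamoyl group.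

From the structures the forecaster reasoned that N4 would be the more nucleophilic end of the chain. It reasoned that a nucleophile should prefer C9, because negative character developing at C8 would be stabilised by the trifluoromethyl group beside it. The forecaster argued that the forming N4-C9 bond of path 2 would therefore be the better match. The forecaster thought that path 1 would put the trifluoromethyl and carbamoyl groups side by side, and it pictured the small hydrogen on C9 facing the carbamoyl group in path 2. The forecaster judged that the two lines of argument would reinforce each other. The forecaster expected that path 2 would have the lower barrier, and it guessed a size for the gap between the two barriers.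

The level is ωB97M-V/def2-TZVP//B3LYP-D3(BJ)/def2-SVP in the gas phase and the energies are given in electronic energy, unless something else is named; a barrier is counted from the separated molecules. As to the two barriers, the blind forecast that path 2 would have the lower barrier holds: the barrier in electronic energy above the separated molecules at ωB97M-V/def2-TZVP//B3LYP-D3(BJ)/def2-SVP in the gas phase on path 2, 9.3 kcal/mol, is lower than that on path 1, 11.6 kcal/mol. The blind forecast of 2.5 kcal/mol for the gap by which path 2 would lie below the other, both barriers taken in electronic energy above the separated molecules at ωB97M-V/def2-TZVP//B3LYP-D3(BJ)/def2-SVP in the gas phase, came out 0.2 kcal/mol too large, which counts as a hit.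

Path 2 is favoured over path 1, of the paths computed, and the barrier in electronic energy above the separated molecules at ωB97M-V/def2-TZVP//B3LYP-D3(BJ)/def2-SVP in the gas phase of path 1 lies 2.3 kcal/mol above that of path 2.

Each transition state holds a ring of five reacting atoms. For the progress of the bonds, by bond order is meant the Wiberg bond order in the IAO basis, at B3LYP-D3(BJ)/def2-SVP. The optimised structure of path 2 has lengths of 2.24 Å for N3-C8 and 2.04 Å for N4-C9 at the transition state of path 2. The optimised structure of path 1 has lengths of 1.98 Å for N3-C9 and 2.32 Å for N4-C8 at the transition state of path 1.

How far have the forming bonds come on the two paths? The mean share of their change in bond order that the two forming bonds have made at the transition state of path 2, 30%, and that at the transition state of path 1, 29%, are about the same. The transition state is early in both paths. Next comes the synchronicity: the synchronicity at the transition state of path 2, 0.87, is larger than that at the transition state of path 1, 0.80.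

Turning to the two products, the reaction energy in electronic energy between the separate, relaxed molecules of the two sides at ωB97M-V/def2-TZVP//B3LYP-D3(BJ)/def2-SVP in the gas phase on path 1, -60.6 kcal/mol, is higher than that on path 2, -64.4 kcal/mol.

Path 2 also has a 3.4 kcal/mol barrier in electronic energy above the separated molecules at B3LYP-D3(BJ)/def2-SVP in the gas phase on path 2. Path 1 also has a 4.4 kcal/mol barrier in electronic energy above the separated molecules at B3LYP-D3(BJ)/def2-SVP in the gas phase on path 1.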